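The forecaster thought at once of a shift in which six atoms reorganise in a cyclic way. I keep that thought beside me and read the drawing for myself.

The reactant is `C[Si](C)(C)O[C@H:4]([O:3][CH:7]=[CH2:2])[CH:5]=[CH2:8]`. C4 carries three things: the silyloxy oxygen, the ring-to-be oxygen O3, and the vinyl carbon C5. O3 goes on to C7. C7 is doubly bonded to C2. C5 is doubly bonded to C8. The product is `C[Si](C)(C)O/[CH:4]=[CH:5]\[CH2:8][CH2:2][CH:7]=[O:3]`. I compare the two drawings. C2-C8 forms. O3-C4 breaks. C7-O3 rises to a double bond, and that makes the aldehyde. C4-C5 rises to a double bond, and that makes the silyl enol ether. C2-C7 drops to a single bond. C5-C8 drops to a single bond. Six atoms, one ring at the transition state, and the arrangement studied is the boat.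

Now the forecaster's reasoning, kept brief. The forecaster reasoned that the silyloxy group on C4 would steady positive charge on the allyl part as the carbon-oxygen bond lengthens. It expected the step to be quickened by this, and it expected the breaking bond to stretch further while the forming carbon-carbon bond should stay rather long. The forecaster argued that the boat would pay a penalty from eclipsing of the two fragments and from weaker overlap. The forecaster concluded that the donor effect would nonetheless keep the barrier in check. On the look of the saddle point, it reasoned that breaking would run ahead of making and that the step would release energy toward the aldehyde. The forecaster judged that these two would balance out to a central transition state.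

That is the forecast. I move on to the geometry of the saddle point.

I take the forming bond. The optimised structure has C2-C8 at 2.56 Å at the transition state. For this distance, the forecast of 2.30 Å for C2-C8 is 0.26 Å shorter than the calculated value. The same pair of atoms ends as C2-C8 at 1.54 Å at the product end of the path.

Next the breaking bond. It starts as O3-C4 at 1.43 Å at the reactant end of the path. At the top of the path I find O3-C4 at 2.08 Å at the transition state. The forecast of 2.05 Å for O3-C4 is 0.03 Å shorter than the calculated value and counts as a hit.

Lengths are one measure. Bond orders are another, and I need a convention for them: the bond orders are of Wiberg's kind, in the IAO basis and the charges are IAO charges, at B3LYP-D3(BJ)/def2-SVP. The two bonds of the ring closure and opening appear as C2-C8 with a bond order of 0.23 at the transition state and O3-C4 with a bond order of 0.28. I want these as progress. C2-C8 has covered 23% of the way to its product bond order. O3-C4 has covered 69% of the way to its product bond order. As for the sequence, along the path O3-C4 changes before C2-C8. And along the path the bonds change in one stage.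

The four bonds of the two pi fragments come next. On the oxygen side the calculation finds C7-O3 with a bond order of 1.40 at the transition state and C2-C7 with a bond order of 1.55. On the allyl side there are C4-C5 with a bond order of 1.30 and C5-C8 with a bond order of 1.60.

Where on the path does the saddle point stand? I average the two main bonds: the two forming and breaking bonds have made 46% of their change in bond order on average. On that question of position, the blind forecast that the transition state would be central holds: the saddle point is central.

Only the energies remain. The convention comes beforehand: what follows is electronic energy at ωB97X-D/def2-SVP on geometries from B3LYP-D3(BJ)/def2-SVP in the gas phase wherever nothing else is named, with each barrier counted from the reactant at its lowest located minimum. Across the whole step the computation yields a -19.0 kcal/mol reaction energy in electronic energy between the separate, relaxed molecules of the two sides at ωB97X-D/def2-SVP//B3LYP-D3(BJ)/def2-SVP in the gas phase. The climb through the boat comes out as a barrier in electronic energy above the reactant at its lowest located minimum at ωB97X-D/def2-SVP//B3LYP-D3(BJ)/def2-SVP in the gas phase that comes to 30.8 kcal/mol. Against this number, the blind forecast of 27.0 kcal/mol for the barrier in electronic energy above the reactant at its lowest located minimum at ωB97X-D/def2-SVP//B3LYP-D3(BJ)/def2-SVP in the gas phase lies 3.8 kcal/mol under the calculated value.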